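`C/[CH:8]=[CH:3]/[CH:7]=[CH:2]\[C:4](OC(F)(F)F)=[C:9]=O`

A methyl group and a hydrogen sit on C8, and a trifluoromethoxy group sits on C4, next to the ketene carbon C9, in the reaction as drawn: `C/[CH:8]=[CH:3]/[CH:7]=[CH:2]\[C:4](OC(F)(F)F)=[C:9]=O>>C[C@@H:8]1[CH:3]=[CH:7][CH:2]=[C:4](OC(F)(F)F)[C:9]1=O`. The step drawn here, read from left to right, is a six-electron ring closure of a dienylketene to a cyclohexa-2,4-dienone. The reactant is an open chain: C8 and C3 share a double bond, C7 and C2 share a second one, and C4, C9 and the oxygen form the cumulated ketene unit, with the single bonds C3-C7 and C2-C4 linking these three units. The product is a six-membered carbocyclic ketone with C9 as its carbonyl carbon and with ring double bonds between C3 and C7 and between C2 and C4. The one new bond is C9-C8, which closes the ring between the ketene carbon and the methyl-bearing end of the chain. The drawing marks no bond as broken. C9-C4, C2-C7 and C3-C8 each drop to a single bond, and C4-C2 and C7-C3 each rise to a double bond. In the product, C8 is a ring carbon with four different substituents, namely the methyl group, a hydrogen, C3 and C9, and one enantiomer is drawn. The trifluoromethoxy group now stands on a ring alkene carbon adjacent to C9. Each reaction energy is taken between the reactant and the product, each at its lowest located minimum; the energies are electronic, in the gas phase; both levels are run on one set of geometries, from B3LYP-D3(BJ)/def2-SVP. The reaction energy of this step is -31.9 kcal/mol at M06-2X/def2-TZVP, -33.6 kcal/mol at ωB97M-V/def2-TZVP: a shift of -1.7 kcal/mol. Over 127 counted steps of this class, the shift has its median at -2.3 kcal/mol; -3.1 kcal/mol to -1.8 kcal/mol holds eight of ten; among those counted, this step lies over that span. For a further step in this class, the estimate of the reaction energy at ωB97M-V/def2-TZVP is the value at M06-2X/def2-TZVP less 2.3 kcal/mol, give or take 0.8 kcal/mol (how far that span reaches from its median); the margin is on the shift between the two levels alone, not on how accurate either level is. Applied to this step, the rule turns -31.9 kcal/mol into -34.2 kcal/mol (less 2.3 kcal/mol), where ωB97M-V/def2-TZVP gives -33.6 kcal/mol, a gap of 0.6 kcal/mol, inside the margin; a step beyond the span's end nearer the median can still lie inside the margin, which is the span's longer side.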